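Which bonds have to be made and broken in `C/[N:4]=[CH:1]/[O:8][c:6]1ccc(Cl)cn1>>C[N:4]([CH:1]=[O:8])[c:6]1ccc(Cl)cn1`? The step drawn here, read from left to right, is a Chapman rearrangement. One bond forms and one breaks: C6-N4 forms and C6-O8 breaks. In the same step, O8-C1 rises to a double bond and C1-N4 drops to a single bond.

What are you looking at on the left? Read the reactant, an imidate, along its chain. A methyl group sits on N4, and N4 is joined by a double bond to C1. C1 carries one hydrogen and a single bond to O8, and O8 is joined to C6 of a pyridine ring.

And what sits around C6? C6 belongs to a six-membered ring, and the ring nitrogen is its direct neighbour. The chlorine stands on the ring carbon opposite C6, three bonds away from it around either side of the ring. The other three ring carbons carry one hydrogen each.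

Does anything enter or leave? Count the atoms on both sides and you find the same set, so reactant and product are isomers. The methyl group stays on N4 and the hydrogen stays on C1. The ring keeps its six atoms, its chlorine and its three hydrogens. Of all the ring atoms, C6 alone changes a partner, trading O8 for N4.

What do you have on the right? The product is a formamide: through the new C6-N4 bond, N4 bears the pyridine ring, the methyl group and C1, each by a single bond, while C1 bears its hydrogen and a double bond to O8.

Both barriers count from the reactant at its lowest located minimum, at B3LYP-D3(BJ)/def2-SVP in the gas phase, with geometries and harmonic frequencies of that level; in this class one molecule passes through the saddle point. Vibrations keep half a quantum each even at absolute zero: the zero-point energy; its change on the way to the saddle point goes into the barrier. 40.1 kcal/mol in electronic energy, 38.5 kcal/mol with zero-point energy: a correction of -1.6 kcal/mol. 127 reactions counted for the class: a median correction of -1.7 kcal/mol, four in five between -1.9 kcal/mol and -1.4 kcal/mol. A margin of 0.3 kcal/mol around the electronic barrier less 1.7 kcal/mol took in at least four in five of these reactions: keep it for a further reaction. Here: 38.4 kcal/mol with the median correction, 38.5 kcal/mol by the calculation: 0.1 kcal/mol apart, inside the margin.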